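`C[C:6]1(C)[O:5][CH:8]=[C:9]1C1CC1>>C[C:6](C)=[C:9](C1CC1)[CH:8]=[O:5]`

`CCC(=O)[C:9]1=[CH:8][O:5][C:6]1(C)C>>CCC(=O)[C:9]([CH:8]=[O:5])=[C:6](C)C`

Taken from left to right as drawn, the one reaction is a four-electron ring opening of a 2H-oxete and so is the other.

The cyclopropyl member and the propanoyl member share one reacting core. On the left-hand side of each stands a four-membered ring of O5, C6, C9 and C8, with two methyl groups on C6 and a double bond between C8 and C9. On the right-hand side of each stands an open chain: C8 and O5 form an aldehyde group attached to C9, and C9 is doubly bonded to C6. In both reactions O5-C6 breaks, which opens the ring. No new pair of atoms is joined. O5-C8 rises to a double bond, C9-C6 rises to a double bond, and C8-C9 drops to a single bond. The one group that is changed stands on C9: a cyclopropyl group in the cyclopropyl member and a propanoyl group in the propanoyl member. The cyclopropyl group is joined to C9 through a carbon of its three-membered ring, the propanoyl group through its carbonyl carbon. On each side of each reaction, the group therefore sits directly on an atom whose bonds change, and that atom is bonded to C6, one end of the bond that breaks.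

One definition serves both members: right-hand side less left-hand side, taken between the reactant and the product, each at its lowest located minimum; two reaction energies within 1.0 kcal/mol of each other are too close to call; otherwise the more negative one is named as the lower; what is compared throughout is the reaction energy at B3LYP-D3(BJ)/def2-SVP in the gas phase; the structures of reactants and products were optimised once, at B3LYP-D3(BJ)/def2-SVP, and their harmonic frequencies come from that level too; each free energy is that of ideal gases at 1 atm and 298.15 K.

Taken in electronic energy, the reaction energy is -22.3 kcal/mol in the cyclopropyl member's case and -16.0 kcal/mol in the propanoyl member's; the cyclopropyl member's reaction energy is the lower of the two, by 6.3 kcal/mol.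

For the reaction energy in free energy the calculation returns -23.6 kcal/mol for the cyclopropyl member and -17.7 kcal/mol for the propanoyl member; the difference comes to 5.9 kcal/mol, and the lower value belongs to the cyclopropyl member.

The difference, the propanoyl member's reaction energy less the cyclopropyl member's, is itself a reaction energy: that of a formal exchange, the propanoyl member's reaction run forwards and the cyclopropyl member's run backwards.

The step from electronic energy to free energy changes the reaction energy of the cyclopropyl member by -1.3 kcal/mol and that of the propanoyl member by -1.7 kcal/mol; the difference between the two changes by 0.4 kcal/mol, from +6.3 kcal/mol to +5.9 kcal/mol.

From 264 reactions of this class 368 pairs were formed and counted: a reaction energy shifts by 1.4 kcal/mol in the median, a difference by 0.4 kcal/mol (sizes only); eight in ten differences change by 0.7 kcal/mol at most; a lower member can be named in electronic energy in 303 pairs: in free energy the same member is lower in 290, the other in none, and the call is too close in 13; this pair was itself counted.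

Given a further pair from this class, the difference in electronic energy serves as the estimate in free energy, to within 0.7 kcal/mol eight times out of ten; in 290 of the 303 ranked pairs the lower member stays the same; single reaction energies are shifted at least twice as much, 1.4 kcal/mol against 0.4 kcal/mol in the median; the counts compare one setting with the other and give no verdict on the harmonic treatment.

In this pair the difference changes by 0.4 kcal/mol, within the rule's 0.7 kcal/mol; in electronic energy as in free energy, the lower reaction energy belongs to the cyclopropyl member.

How often such an estimate holds was counted on some computed cases of the class; for further cases it may hold less often.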